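A: The reactant `COc1ccc([CH:8]2[CH:7]=[CH:11][CH2:9][CH:2]=[CH:3]2)cc1` has a six-membered carbocycle with two saturated carbons and two double bonds. C8 bears H8 and the methoxyphenyl group. C9, across the ring, bears H9 and one further hydrogen. C7 and C11 link those two carbons on one side, and C2 and C3 link them on the other.

B: What must change?

A: H8-C8 and C9-H9 break, and H8-H9 forms. That releases `[H][H]` and leaves `COc1ccc(-[c:8]2[cH:7][cH:11][cH:9][cH:2][cH:3]2)cc1`, whose new benzene ring carries the methoxyphenyl group on C8. In that ring, C8-C7, C8-C3, C11-C9 and C9-C2 gain double-bond character.

B: What would one expect from the drawing alone?

A: The forecaster pictured a thermal elimination in which both hydrogens depart in a single concerted event. It expected one transition state with no intermediate along the way.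

B: And how would the methoxyphenyl group bear on the barrier?

A: The group on C8 should help somewhat. The forecaster reasoned that H8 would loosen more cheaply than H9 next to that electron-rich ring. It expected the new benzene ring to gain from conjugation into the second ring as well. That would put the barrier a little below the value of the parent ring.

B: What sequence would there be within that single event?

A: The forecaster reasoned that the carbon-hydrogen bonds would lengthen at the outset and that the hydrogens would meet afterwards. C9-H9 should therefore break ahead of the formation of H8-H9. The forecaster judged that bond breaking would dominate the barrier, and that the transition state should be central.

B: Then to the calculation. On what terms do we read it?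

A: Energies are given in electronic energy at B3LYP-D3(BJ)/def2-SVP in the gas phase, unless something else is named, and a barrier is counted from the minimum at the reactant end of the path. Throughout, the bond orders are of Wiberg's kind, in the IAO basis.

B: Where do H8 and H9 stand on the climb?

A: Take the three bonds around the two hydrogens: 1% into the stretch of the path in which the bonds change, the electronic energy at B3LYP-D3(BJ)/def2-SVP in the gas phase stands at 21.4 kcal/mol above the minimum at the reactant end of the path; H8-H9 is 1.66 Å long (bond order 0.03), H8-C8 is 1.14 Å long (0.85), C9-H9 is 1.13 Å long (0.87).

B: And the top of the climb?

A: The path crests with a 44.9 kcal/mol barrier in electronic energy above the minimum at the reactant end of the path at B3LYP-D3(BJ)/def2-SVP in the gas phase. Beside it stands a 48.3 kcal/mol barrier in electronic energy above the minimum at the reactant end of the path at ωB97M-V/def2-TZVP//B3LYP-D3(BJ)/def2-SVP in the gas phase. The blind forecast of 42.0 kcal/mol for the barrier in electronic energy above the minimum at the reactant end of the path at B3LYP-D3(BJ)/def2-SVP in the gas phase lies 2.9 kcal/mol under the calculated value.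

B: Where on the path does that top lie?

A: The transition state lies at 36% of the stretch of the path in which the bonds change. On its position, the blind forecast that the transition state would be central holds: judged by how far the bond changes have come, the transition state is central.

B: How do the two carbon-hydrogen bonds relate to each other?

A: Along the path H8-C8 and C9-H9 change together. H8-C8 is half changed at 36% of the stretch of the path in which the bonds change, and C9-H9 is half changed at 37% of that stretch. As for C9-H9 set against H8-H9, the blind forecast that C9-H9 would change before H8-H9 along the path stays open: the calculation does not settle it.

B: Now on toward the product end. What has become of the two hydrogens past the top?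

A: Look again at the same three bonds: 74% into the stretch of the path in which the bonds change, the electronic energy at B3LYP-D3(BJ)/def2-SVP in the gas phase stands at 29.7 kcal/mol above the minimum at the reactant end of the path; H8-H9 is 0.78 Å long (bond order 0.85), H8-C8 is 1.89 Å long (0.10), C9-H9 is 1.86 Å long (0.10).

B: And the shape of the whole path?

A: The blind forecast that the path would run in one stage holds: the path has a single stage.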